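Start with what you can read straight off the drawing: `CCC/[C:4]([CH2:7]CC)=[O+:6]/[O-:2]>>CCC/[C:4](=[CH:7]\CC)[O:6][OH:2]`. Which groups sit on the reacting atoms? On the left, in `CCC[C:4]([CH2:7]CC)=[O+:6][O-:2]`, C4 carries two propyl groups. The three carbons of one propyl group bear no labels, and none of its bonds changes as drawn. The other propyl group is attached through C7, so C7 is the carbon next to C4. It holds an ethyl group, H7 and a second hydrogen. What about the oxygens? The molecule holds no atom besides carbon, hydrogen and these two oxygens. C4 is double-bonded to O6, and O6 bears a formal positive charge. O2 bears a formal negative charge and has O6 as its sole neighbour.

As drawn, from left to right, this step is a 1,4-shift of a hydrogen from the syn alkyl group of a carbonyl oxide to its end oxygen.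

What has to happen to get from the left side to the right? Take the hydrogen: H7-C7 breaks and H7-O2 forms. How far apart are those two atoms in the drawing? Count along the chain of C7, C4, O6 and O2, and you find four atoms, with H7 starting on one end of the chain and finishing on the other.

Does the carbon frame stay as it was? Look at the bonds between the two ends of that chain. C7-C4 rises to a double bond, and C4-O6 drops to a single bond. The formal charges on O6 and O2 are gone on the right, where the product `CC/C=C(\CCC)OO` is neutral at every atom.

So what do you have on the right? C4 now carries the propyl group that took no part, O6 and the double bond to C7. C7 keeps its ethyl group and its remaining hydrogen, which means the new double bond bears one propyl group and one ethyl group. O6 links C4 to O2, and O2 holds the former H7, giving a hydroperoxide on the double-bonded carbon C4. Both ends of the step are single molecules made of the same atoms.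

Energies are electronic, at B3LYP-D3(BJ)/def2-SVP in the gas phase, counted from the minimum at the reactant end of the path; how far a bond has come means the share made of its change in Wiberg bond order between the path's two ends. 15.1 kcal/mol up to the saddle point, -15.8 kcal/mol from end to end of the path. At the saddle point H7-O2 measures 1.36 Å (bond order 0.37) and H7-C7 measures 1.35 Å (bond order 0.50). At the saddle point the two forming and breaking bonds have come 43% of their way on the mean; its class, 54 steps computed alike, has a median of 44%, with eight of ten from 42% to 48%: this step lies at the lower edge of that span, within a point of its end. Up to a reaction energy of -17.3 kcal/mol, their median, these steps make up the more downhill half, with saddle points at a median of 43%; the other half at 46%: 3 points apart, the more downhill half the less far along, but step by step the tie is weak (a correlation of +0.27 between reaction energy and progress; under +0.50): in this class the two halves do not part clearly; this step is of the less downhill half. From class to class: of the 167 classes computed alike, the third whose median reaction energies are the most downhill (-107.9 kcal/mol to -35.0 kcal/mol) has its classes' saddle points at a median of 26%, the middle third 39%, the third at the uphill end (-7.8 kcal/mol to +38.4 kcal/mol) 51%; this step's class, at -17.3 kcal/mol, is of the middle third; for related steps textbooks know this direction, the more downhill the earlier the saddle point, as the Hammond postulate. On a next step of this step's class allow for 4 points to either side of the class's median: eight of ten or more of its steps lie within that.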